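The ring of atoms in which the bonds change is the place to begin this case, and the reaction as drawn supplies its members: `CNC(=O)/[CH:9]=[CH:3]/[CH2:2][O:1][C:4](C)=[CH2:5]>>CNC(=O)[C@@H:9]([CH2:5][C:4](C)=[O:1])[CH:3]=[CH2:2]`. Read along the chain of the reactant, C5 and C4 share a double bond at one end. C4 also carries a methyl group and is joined to O1. O1 is joined to C2, a methylene carbon, and C2 is joined to C3. C3 shares a double bond with C9, drawn trans, and C9 bears the amide group, whose nitrogen carries a methyl group. O1 is thus an ether oxygen between two carbon arms, each of which holds a double bond. Neither the reactant nor the product contains a ring as drawn.

The two ends of this chain are C5 and C9, and comparing the two sides of the reaction shows what must change. C5-C9 forms, a new carbon-carbon bond between those ends. O1-C2 breaks in the same step, so the ether link is lost. C4-O1 rises to a double bond and C5-C4 drops to a single bond, so the enol ether end becomes a methyl ketone with C5 as its methylene group. C2-C3 rises to a double bond and C3-C9 drops to a single bond, so C3 and C2 become a vinyl group on C9. In the product, C9 carries a hydrogen, C3, C5 and the amide carbon, four different groups, so it is a stereocentre, drawn with one configuration. At the saddle point the calculation finds C5, C4, O1, C2, C3 and C9 in a ring of six atoms, a boat, with the amide carbonyl group s-cis to the reacting C3-C9 double bond.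

Energies are electronic, at B3LYP-D3(BJ)/def2-SVP; the barrier is counted from the minimum at the reactant end of the path; each number in a solvent rests on single points at the gas-phase geometries and is set against the gas phase; 0.5 kcal/mol or less counts as about the same. In the calculation the step has a barrier of 28.3 kcal/mol in the gas phase. C9 is the atom of the new bond that bears the amide group. Acetonitrile lowers the barrier by 0.6 kcal/mol in the conductor-like model and lowers it by 0.1 kcal/mol in SMD: the second counts as about the same as in the gas phase. C5 is the other atom of that new bond, and it bears two hydrogens in both structures. Toluene lowers the barrier by 0.3 kcal/mol in the conductor-like model and raises it by 0.1 kcal/mol in SMD: both count as about the same as in the gas phase. O1 stays bound to C4 on both sides of the reaction. Acetonitrile and toluene leave the barrier about where the other does, 0.3 kcal/mol apart, both in the conductor-like model. By charge is meant the IAO charge. The labelled atoms are O1, C2, C3, C4, C5 and C9 of the structures as drawn; at them C5-C9 forms, O1-C2 breaks, C4-O1 and C2-C3 each rise to a double bond, and C5-C4 and C3-C9 each drop to a single bond. Signs aside, the labelled atoms bear 0.17 e more charge at the transition state than at the reactant end of the path. Take 100 steps computed alike whose labelled atoms bear over 0.10 e more charge, signs aside, at the transition state: acetonitrile in the conductor-like model lowers the barrier in 64 of them, leaves it about the same in 20 and raises it in 16; this step is among the 64 with the lower barrier; in SMD acetonitrile leaves this step's barrier about the same.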